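I start at the reactant end of the path, with the two molecules as drawn. Here is the whole step: `COC(=O)C[C:3]#[N+:4][S-:8].COC(=O)[C:2]#[N:7]>>COC(=O)C[c:3]1[n:4][s:8][c:2](C(=O)OC)[n:7]1`.

I read the left side. One molecule is a chain. C3 is triple-bonded to N4, and N4 carries S8. N4 has a formal plus charge and S8 a formal minus charge. C3 also holds a methylene group, and that group holds an ester group. The other molecule holds C2 and N7, joined by a triple bond. That pair is the cyano group. C2 carries an ester group directly.

Now the right side. The product as drawn holds a five-membered ring.

I walk round it. C3 goes to N4, N4 to S8, S8 to C2, C2 to N7, and N7 back to C3. The ring holds two carbons, C2 and C3, and three other atoms, N4, S8 and N7. I set that against the left side. N4 and S8 are joined on both sides. C3-N4 and N7-C2 are drawn triple on the left, and in the ring neither is drawn triple. The formal charges are gone on the right. Both ester groups stay in place, one on C2 and one on the methylene group at C3.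

Two bonds form: C3-N7 and S8-C2. Each one joins an atom of one molecule to an atom of the other. No bond is drawn as breaking.

As drawn, from left to right, this step is a 1,3-dipolar cycloaddition of a nitrile sulfide to a cyano group.

I fix two conventions now. Unless something else is named, an energy here is an electronic energy at B3LYP-D3(BJ)/def2-SVP in the gas phase and a barrier is counted from the complex of the two partners. I also need a gauge for the bonds. The bond orders are of Wiberg's kind, in the IAO basis.

I look at C3 and N7, then at S8 and C2. 3% of the way along the stretch of the path in which the bonds change, the electronic energy at B3LYP-D3(BJ)/def2-SVP in the gas phase lies 5.9 kcal/mol above the complex of the two partners; C3-N7 measures 2.46 Å (bond order 0.06), S8-C2 measures 2.90 Å (0.08).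

How high is the pass between the two ends? The calculation gives a 10.6 kcal/mol barrier in electronic energy above the complex of the two partners at B3LYP-D3(BJ)/def2-SVP in the gas phase. Next to it I set an 11.7 kcal/mol barrier in electronic energy above the complex of the two partners at ωB97M-V/def2-TZVP//B3LYP-D3(BJ)/def2-SVP in the gas phase.

Where does the transition state lie? 32% of the stretch of the path in which the bonds change lies before the transition state. The two forming bonds have made 22% of their change in bond order at the transition state, on average: by that measure (under 40% early, over 60% late) it is early; where it lies on the way, in per cent of the stretch, is another measure. The path has a single stage.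

I look again at C3-N7 and S8-C2. 77% of the way along the stretch of the path in which the bonds change, the electronic energy at B3LYP-D3(BJ)/def2-SVP in the gas phase lies 20.8 kcal/mol below the complex of the two partners; C3-N7 measures 1.45 Å (bond order 1.06), S8-C2 measures 2.16 Å (0.81).

From the point at 77% of that stretch the energy has 27.0 kcal/mol yet to fall to the minimum at the product end of the path. For the whole step I have a reaction energy of -47.8 kcal/mol in electronic energy between the minima at the two ends of the path at B3LYP-D3(BJ)/def2-SVP in the gas phase.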